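`CC[Si:1](C)(C)[N:9](C)[C:8](C)=[O:4]`

Si1-O4 has to be made and Si1-N9 has to be broken in `CC[Si:1](C)(C)[N:9](C)[C:8](C)=[O:4]>>CC[Si:1](C)(C)[O:4]/[C:8](C)=[N:9]/C`. The step drawn here, read from left to right, is a 1,3-shift of a silyl group from nitrogen to oxygen.

What is the molecule on the left? It is an acetamide with a silyl group on its nitrogen. C8 carries a methyl group, a double bond to O4 and a single bond to N9. N9 has three neighbours: C8, a methyl carbon and the silicon Si1. Si1 has four: N9, one ethyl group and two methyl groups. Neither side bears a formal charge as drawn.

What is the molecule on the right? It is a silyl imidate. Si1 is bonded to O4, and O4 links the silicon to C8, which gives O4 two neighbours where it had one. N9 has two neighbours, C8 and its methyl carbon. The double bond at C8 is drawn with O4 and the methyl group on N9 on opposite sides.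

What becomes of the two bonds between C8 and its heteroatoms? C8-O4 drops to a single bond. N9-C8 rises to a double bond.

By reaction energy is meant the difference between the reactant and the product, each at its lowest located minimum; only the level of the energy changes: the geometries are those of B3LYP-D3(BJ)/def2-SVP; all energies are electronic energies in the gas phase.

This step's reaction energy is 2.6 kcal/mol at B3LYP/def2-SVP and 4.7 kcal/mol at B3LYP-D3(BJ)/def2-SVP; the shift is +2.1 kcal/mol.

For this class (198 counted steps), shifts run from +1.0 kcal/mol to +3.6 kcal/mol in eight cases of ten, with a median of +1.9 kcal/mol; this step, one of those counted, lies inside that span.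

For a further step of this class, the reaction energy at B3LYP-D3(BJ)/def2-SVP is estimated as the one at B3LYP/def2-SVP plus 1.9 kcal/mol; the margin is 1.7 kcal/mol (how far the span above reaches from its median); the margin tells how well the one level can stand in for the other in this class, not how accurate either is.

On this step: 2.6 kcal/mol plus 1.9 kcal/mol gives 4.5 kcal/mol; the value computed at B3LYP-D3(BJ)/def2-SVP is 4.7 kcal/mol, 0.2 kcal/mol away, inside the margin.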